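`C/[N:1]=[CH:3]/[CH:7]=[C:9](/c1cccc([N+](=O)[O-])c1)[CH3:8]>>C[NH:1]/[CH:3]=[CH:7]\[C:9](c1cccc([N+](=O)[O-])c1)=[CH2:8]`

`C/[N:1]=[CH:3]/[CH:7]=[C:9](/C#N)[CH3:8]>>C[NH:1]/[CH:3]=[CH:7]\[C:9](C#N)=[CH2:8]`

Taken from left to right as drawn, each of the two reactions is a [1,5] sigmatropic shift of hydrogen from a methyl group, cis to the imine carbon and facing the lone pair of nitrogen, to the nitrogen of a 1-azadiene, giving a dienamine.

Both reactions share one chain of atoms, running N1, C3, C7, C9, C8, and the labels mean the same in each. In the 3-nitrophenyl member and in the cyano member alike, on the left-hand side N1 carries a methyl group and is doubly bonded to C3, C3 is singly bonded to C7, C7 is doubly bonded to C9, and C9 holds the methyl carbon C8, to which H8 is bound. The right-hand side of each is a dienamine with a methylene end at C8. The new bond there is H8-N1, and H8-C8 is gone. In the drawing, C3-N1 drops to a single bond and C7-C3 rises to a double bond. Likewise, C9-C7 drops to a single bond and C8-C9 rises to a double bond.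

The one group that is changed stands on C9, a 3-nitrophenyl ring in the 3-nitrophenyl member and a cyano group in the cyano member. On both sides of each reaction the group is bound directly to C9, an atom whose bonds change, and it is next to C7 and C8. The attachment is through a ring carbon in the 3-nitrophenyl member and through the carbon of the cyano group in the cyano member. The nitro group stands further off, on the ring, meta to the ring carbon bound to C9.

The structures of reactants and products were optimised once, in the gas phase, and both media use them; a reaction energy is, for both members, the difference between the reactant and the product, each at its lowest located minimum, left-hand side subtracted from right-hand side; lower means more negative or less positive, and a lower member is named only where the two differ by more than 1.0 kcal/mol; neither the kind of energy nor the level changes: each number is an electronic reaction energy at B3LYP-D3(BJ)/def2-SVP.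

For the reaction energy in the gas phase the calculation returns 2.0 kcal/mol for the 3-nitrophenyl member and 0.0 kcal/mol for the cyano member; the difference comes to 2.0 kcal/mol, and the lower value belongs to the cyano member.

The 3-nitrophenyl member's reaction energy in a conductor-like polarizable continuum model of toluene amounts to 1.6 kcal/mol, the cyano member's to 0.8 kcal/mol; with a difference of 0.8 kcal/mol no lower member is named.

Run the cyano member's reaction forwards and the 3-nitrophenyl member's backwards, on paper: the energy of that exchange is the cyano member's reaction energy less the 3-nitrophenyl member's.

Between the gas phase and the conductor-like model of toluene the shifts in reaction energy are -0.4 kcal/mol for the 3-nitrophenyl member, +0.8 kcal/mol for the cyano member; the difference reads -2.0 kcal/mol in the gas phase and -0.8 kcal/mol in the conductor-like model of toluene and so changes by 1.2 kcal/mol.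

Within the class (146 counted pairs from 120 reactions), a pair's difference changes by a median of 0.5 kcal/mol, against 0.4 kcal/mol for a reaction energy alone, both as sizes; in eight pairs out of ten the change is 0.9 kcal/mol or less; for the 95 pairs that can be ranked in the gas phase, the ranking in the conductor-like model of toluene is the same in 87, reversed in none and too close to call in 8; this pair is one of the pairs counted for the class.

Given a further pair from this class, estimate the difference in the conductor-like model of toluene by the one in the gas phase; eight times out of ten the two lie within 0.9 kcal/mol; in 87 of the 95 ranked pairs the lower member stays the same; single reaction energies are shifted no more than differences in this class: 0.4 kcal/mol against 0.5 kcal/mol in the median; the counts compare one setting with the other and give no verdict on the continuum model.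

In this pair the difference changes by 1.2 kcal/mol, outside the rule's 0.9 kcal/mol; in the gas phase the lower reaction energy belongs to the cyano member; in the conductor-like model of toluene the call is too close.

How often such an estimate holds was counted on some computed cases of the class; for further cases it may hold less often.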